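On seeing `[H]/N=C/CC=C` and `CO`, the forecaster thought of a vinyl group handed from a saturated carbon to the imine carbon next to it. The forecaster reasoned that methanol would give its oxygen to the vacated carbon and its proton to the imine nitrogen. Breaking a carbon-carbon single bond at a saturated carbon with a weak neutral nucleophile should be very costly, the forecaster argued, since no ionic intermediate would be stabilised without a surrounding medium. The forecaster thought that the pi system of the vinyl group could bridge the two carbons and that this would soften the cost somewhat. The small ring through which oxygen must reach its carbon was expected to add to the cost again. On the geometry, the forecaster reasoned that a proton on nitrogen would turn the imine carbon into an iminium-like acceptor. The proton should therefore sit largely on nitrogen at the saddle point, and the bond from oxygen to hydrogen was expected to be markedly stretched. The migrating carbon was pictured in a bridging position, and its old carbon-carbon bond should be strongly elongated. The forecaster judged that some bonds would be advanced and others held back, and that the reaction energy would be small. From this the forecaster concluded that the transition state would be central.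

The labelled reaction is `[H]/[N:9]=[CH:5]/[CH2:4][CH:6]=C.C[OH:3]>>C=[CH:6][CH:5]([NH2:9])[CH2:4][O:3]C`. Read off the structures, C5-C6, C4-O3 and N9-H3 form, while C4-C6 and O3-H3 break. The double bond C5-N9 drops to a single bond in the product `C=CC(N)COC`. The reacting atoms form a ring of six atoms at the transition state.

Bond orders (Wiberg, IAO basis) and IAO charges are ours, at B3LYP-D3(BJ)/def2-SVP on the geometries of the RGD1 data set. The saddle point and the energies are that set's own: electronic energies at B3LYP-D3/TZVP in the gas phase, each side as the set optimised it, each molecule on its own. The set assigned the saddle point to this reaction with a trained classifier, and it reports no path followed from it at a DFT level.

The migrating carbon comes up for inspection at the saddle point, where the optimised structure has a C4-C6 distance of 1.82 Å at the transition state. For this breaking bond, the forecast of 1.90 Å for C4-C6 came out 0.08 Å too long, which counts as a hit. On the other side of C6 stands a C5-C6 distance of 1.87 Å, and at the transition state, C4-C6 and C5-C6 are about equally far along. The bond orders of the two bonds to C6 are given by a bond order of 0.53 for C4-C6 at the transition state and a bond order of 0.47 for C5-C6. The proton is the next question. The geometry shows an O3-H3 distance of 1.80 Å. The forecast of 1.50 Å for O3-H3 came out 0.30 Å too short. Toward nitrogen the calculation finds an N9-H3 distance of 1.05 Å, with a bond order of 0.76 for N9-H3. The bond between oxygen and carbon remains: there is a C4-O3 distance of 2.25 Å, and C4-O3 stands at 26% of its change in bond order. Set against the proton, at the transition state, C4-O3 is less advanced than O3-H3. The imine bond carries a bond order of 1.30 for C5-N9 at the transition state. Over all five bonds, the several forming and breaking bonds have made 58% of their change in bond order on average, with a synchronicity of 0.77 at the transition state. As to where the saddle point lies between the two sides, the blind forecast that the transition state would be central holds: the transition state is central.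

The energies come next. The computed balance between the two sides is a reaction energy that comes to -12.7 kcal/mol. The back reaction faces a reverse barrier above the product that comes to 82.9 kcal/mol. In the forward direction the calculation gives a barrier above the separate reactants that comes to 70.2 kcal/mol. On this height, the blind forecast of 76.0 kcal/mol for the barrier came out 5.8 kcal/mol too high.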